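Two bonds have to be broken and none made between atoms not yet joined in `CC(C)C[C:6]1=[C:3](Cl)[C@@H:7]2CC[C@H:5]1[C:9]2=[O:1]>>CC(C)C[C:6]1=[CH:5]CC[CH:7]=[C:3]1Cl.[C-:9]#[O+:1]`: C7-C9 and C5-C9. In the bicyclic ketone, C9 carries the doubly bonded O1 and bridges C5 and C7. The other two bridges are the drawn double bond C3-C6 and a pair of methylene groups. C3 carries the chlorine and C6 the isobutyl group. C9 and O1 leave as carbon monoxide, with C9-O1 rising to a triple bond, and a six-membered ring remains. In that ring C7-C3 rises to a double bond, C6-C5 rises to a double bond, and C3-C6 drops to a single bond.

As drawn, from left to right, this step is a cheletropic loss of carbon monoxide from a cyclic ketone to a diene.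

How high is the saddle point between the ketone and these products, and how far does that number differ from level to level? What happens to the reaction energy? Here the level is B3LYP-D3(BJ)/def2-SVP in the gas phase, energies are told in electronic energy and a barrier is measured from the reactant at its lowest located minimum, save where something else is named. The saddle point and the minima on both sides were optimised at B3LYP-D3(BJ)/def2-SVP in the gas phase, and each other level named here is a single point on those structures.

Each single point has its own shift in the barrier. With B3LYP-D3(BJ)/def2-SVP as the reference, B3LYP/6-31G(d)//B3LYP-D3(BJ)/def2-SVP gives a barrier, counted from the reactant at its lowest located minimum, that is 1.2 kcal/mol lower, in electronic energy in the gas phase. With another functional, with B3LYP-D3(BJ)/def2-SVP as the reference, M06-2X/6-311+G(d,p)//B3LYP-D3(BJ)/def2-SVP gives a barrier, counted from the reactant at its lowest located minimum, that is 1.1 kcal/mol higher, in electronic energy in the gas phase. With that functional and another basis set, with B3LYP-D3(BJ)/def2-SVP as the reference, M06-2X/def2-TZVP//B3LYP-D3(BJ)/def2-SVP gives a barrier, counted from the reactant at its lowest located minimum, that is 1.1 kcal/mol higher, in electronic energy in the gas phase. Next, with B3LYP-D3(BJ)/def2-SVP as the reference, PBE0-D3(BJ)/def2-TZVP//B3LYP-D3(BJ)/def2-SVP gives a barrier, counted from the reactant at its lowest located minimum, that is 4.4 kcal/mol higher, in electronic energy in the gas phase. And for the last single point, with B3LYP-D3(BJ)/def2-SVP as the reference, ωB97X-D/def2-SVP//B3LYP-D3(BJ)/def2-SVP gives a barrier, counted from the reactant at its lowest located minimum, that is 8.3 kcal/mol higher, in electronic energy in the gas phase.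

What are the barriers themselves? Keeping the structures of the saddle point and of the minima on both sides as B3LYP-D3(BJ)/def2-SVP gave them, the barrier in electronic energy above the reactant at its lowest located minimum in the gas phase is 35.3 kcal/mol at B3LYP-D3(BJ)/def2-SVP, 34.1 kcal/mol at B3LYP/6-31G(d), 36.4 kcal/mol at M06-2X/6-311+G(d,p), 36.4 kcal/mol at M06-2X/def2-TZVP, 39.7 kcal/mol at PBE0-D3(BJ)/def2-TZVP and 43.6 kcal/mol at ωB97X-D/def2-SVP.

Now the two sides as separate molecules: the ketone on one side, the diene and carbon monoxide on the other. At the level of the geometries, the calculation gives the step a reaction energy of 11.9 kcal/mol between the separate, relaxed molecules of the two sides, in electronic energy at B3LYP-D3(BJ)/def2-SVP in the gas phase. The single points, in the same order, give a reaction energy of 7.8 kcal/mol between the separate, relaxed molecules of the two sides, in electronic energy at B3LYP/6-31G(d)//B3LYP-D3(BJ)/def2-SVP in the gas phase and a reaction energy of 7.9 kcal/mol between the separate, relaxed molecules of the two sides, in electronic energy at M06-2X/6-311+G(d,p)//B3LYP-D3(BJ)/def2-SVP in the gas phase. Next stand a reaction energy of 6.8 kcal/mol between the separate, relaxed molecules of the two sides, in electronic energy at M06-2X/def2-TZVP//B3LYP-D3(BJ)/def2-SVP in the gas phase and a reaction energy of 18.5 kcal/mol between the separate, relaxed molecules of the two sides, in electronic energy at PBE0-D3(BJ)/def2-TZVP//B3LYP-D3(BJ)/def2-SVP in the gas phase. The series ends with a reaction energy of 16.2 kcal/mol between the separate, relaxed molecules of the two sides, in electronic energy at ωB97X-D/def2-SVP//B3LYP-D3(BJ)/def2-SVP in the gas phase.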